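The bonds at stake in `C[c:6]1[cH:1][n:3][nH][c:8]1O>>C[C:6]1=[CH:1][N:3]2N[C:8]21O` are C8-N3, C8-C6, C6-C1 and C1-N3. The bonds that change in this step: a carbon-nitrogen bond forms, an aromatic carbon-carbon bond becomes a double bond, an aromatic carbon-carbon bond becomes a single bond, two aromatic carbon-nitrogen bonds become single bonds and an aromatic nitrogen-nitrogen bond becomes a single bond; the members of its class, steps that start from one molecule, drawn from two public data sets and recomputed here, share this pattern. Membership goes by the changing bonds and by which of them share an atom, not by what else the molecule bears; the largest member has 10 non-hydrogen atoms. The reactant is a pyrazole: one five-membered ring of three carbons and two adjacent nitrogens, with a methyl group and a hydroxyl group on neighbouring ring carbons. Round the ring as drawn, C6 carries the methyl group, C1 carries one hydrogen, N3 carries no hydrogen, the other nitrogen, which has no label, carries one hydrogen, and C8 carries the hydroxyl group and is bonded to C6. C8 and N3 are both bonded to the unlabelled nitrogen, and the step joins these two atoms directly. C8-N3 forms, C8-C6 drops to a single bond, C6-C1 rises to a double bond and C1-N3 drops to a single bond. The product has two rings in place of one, a three-membered ring and a four-membered ring sharing one bond. In it C8 is a saturated carbon bearing the hydroxyl group, N3 bears three single bonds and no hydrogen, and the new double bond C6-C1 carries the methyl group on C6 and a hydrogen on C1. On geometries from B3LYP-D3(BJ)/def2-SVP throughout: electronic energies in the gas phase, with barriers from the minimum at the reactant end of the path. Between M06-2X/def2-TZVP and ωB97M-V/def2-TZVP this step's barrier moves by -1.9 kcal/mol: from 93.1 kcal/mol to 91.2 kcal/mol. The 55 steps of its class computed alike show -2.1 kcal/mol in the median for that change, eight of ten between -2.4 kcal/mol and -1.7 kcal/mol: this step lies inside that span. Take the barrier at M06-2X/def2-TZVP of a next step computed alike and add the median of its class; the barrier at ωB97M-V/def2-TZVP should lie within 0.4 kcal/mol of that: in the class itself that held for eight of ten or more of the steps. Left as it stands, this step's 93.1 kcal/mol at M06-2X/def2-TZVP lies 1.9 kcal/mol from its barrier at ωB97M-V/def2-TZVP; once the median is added the distance is 0.2 kcal/mol (the sum: 91.0 kcal/mol): within the allowance. This step belongs to the 55 steps counted.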